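`N#C[C@@H:7]1[C:4](=O)[CH:6]=[C:9]1Oc1ccccc1`

What barrier, what C4-C7 distance at the transition state and what kind of transition state belong to the step `N#C[C@@H:7]1[C:4](=O)[CH:6]=[C:9]1Oc1ccccc1>>N#C/[CH:7]=[C:9](/Oc1ccccc1)[CH:6]=[C:4]=O`?

The forecaster pictured a twist of the four-membered ring as the whole event, with C7 turning its cyano group and its hydrogen as the bond to C4 stretched. The step drawn here, read from left to right, is an electrocyclic ring opening of a cyclobutenone to a vinylketene.

The structures show a ring of four carbons. C4 carries the carbonyl oxygen, C6 carries one hydrogen, C9 bears the phenoxy group, and C7 bears the cyano group and one hydrogen. The single bond C4-C7 breaks. C6-C9 drops to a single bond, while C9-C7 and C4-C6 each rise to a double bond, so C4 ends as the central carbon of the ketene.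

The forecaster reasoned that the phenoxy group on C9 would donate lone-pair density into the developing pi system and lower the barrier somewhat. It reasoned that the cyano group on C7 would accept density released by the breaking sigma bond and ease the opening as well. The forecaster judged these two effects against the intrinsic cost of the twist, and it concluded with a figure for the barrier. The forecaster expected the loss of the four-membered ring and the gain of a conjugated ketene to make the step exothermic. That should place the transition state before the midpoint in bond length, with substantial rotation already accomplished; the forecaster concluded that it would be central. For the C4-C7 distance the forecaster reasoned from ring openings of this kind, and it guessed a value for the transition state.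

On the way from the ring to the ketene, the path runs in one stage. The optimised structures have a C4-C7 distance of 1.61 Å at the reactant end of the path and a C4-C7 distance of 2.18 Å at the transition state. The forecast of 2.10 Å for C4-C7 came out 0.08 Å too short, which counts as a hit.

Bond orders and charges come next: the bond orders are of Wiberg's kind, in the IAO basis and the charges are IAO charges, at B3LYP-D3(BJ)/def2-SVP. The breaking bond shows a C4-C7 bond order of 0.35 at the transition state, and C4-C7 stands at 61% of its change in bond order. Beside it stand a C4-C6 bond order of 1.32, a C9-C7 bond order of 1.17 and a C6-C9 bond order of 1.37. The blind forecast that the transition state would be central does not hold: this is a late transition state.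

The ends of the breaking bond appear as C4 with a charge of 0.39 e at the reactant end of the path and C7 with a charge of -0.21 e. The same two atoms then appear as C4 with a charge of 0.44 e at the transition state and C7 with a charge of -0.32 e.

The energies remain. The level is ωB97M-V/def2-TZVP//B3LYP-D3(BJ)/def2-SVP in the gas phase and the energies are given in electronic energy, unless something else is named; a barrier is counted from the minimum at the reactant end of the path. For the step as a whole the calculation yields a reaction energy in electronic energy between the minima at the two ends of the path at ωB97M-V/def2-TZVP//B3LYP-D3(BJ)/def2-SVP in the gas phase that comes to -2.5 kcal/mol. The climb to the saddle point appears as a barrier in electronic energy above the minimum at the reactant end of the path at ωB97M-V/def2-TZVP//B3LYP-D3(BJ)/def2-SVP in the gas phase that comes to 21.0 kcal/mol. The blind forecast of 27.0 kcal/mol for the barrier in electronic energy above the minimum at the reactant end of the path at ωB97M-V/def2-TZVP//B3LYP-D3(BJ)/def2-SVP in the gas phase came out 6.0 kcal/mol too high.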